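Three bonds have to be accounted for in `O(C)c1ccc(cc1)[C@@H]1[C@@H](CSc2[nH]c(=O)sc21)[CH:8]=[O:9].C1CC[CH:5]=[C:6]([N:3]2CCC[C@H]2[C:10]([OH:1])=O)C1>>[O-:1][C:10](=O)[C@@H]1CCC/[N+:3]1=[C:6]1\[C@H:5]([C@H:8]([C@H]2[C@@H](c3ccc(cc3)OC)c3sc(=O)[nH]c3SC2)[OH:9])CCCC1`. C8-C5 forms, O9-H1 forms, and H1-O1 breaks. The substrate brings the aldehyde group with C8 and O9; the cyclohexanone proline enamine brings C5, doubly bonded to C6, and H1 on O1 of its carboxylic acid group. C6-C5 turns into a single bond, N3-C6 becomes a double bond, and C8-O9 turns into a single bond. In the product N3 bears a formal positive charge and O1 a formal negative one. In kind, the step is an addition of a proline enamine to an aldehyde.

How high is the barrier of this step? Before that question has an answer, two others need one: which kind of energy is quoted, and from which zero is it counted? A setting has to be named. Numbers mean gas-phase electronic energy, counted from the isolated molecules, unless noted. Behind both energies and geometries stands a neural network potential named OrbMol v2. In that setting the step has a 6.5 kcal/mol barrier in electronic energy above the separated molecules. The path was followed from a single starting conformer.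

What becomes of this figure when the kind of energy changes? The treatment of low modes after Grimme gives each vibration an entropy between that of a harmonic oscillator and that of a free rotor, closer to the rotor the softer the vibration, while zero-point energy and enthalpy stay harmonic. The barrier from the isolated molecules goes up by 15.9 kcal/mol once free energy (low modes treated after Grimme, 298 K, 1 atm) takes the place of electronic energy. The saddle point then carries a 22.4 kcal/mol barrier in free energy above the separated molecules.

And the zero? Two partners offer two of them: the separate molecules, and the minimum that the two form as one unit. Returning to electronic energy, the saddle point carries an 18.0 kcal/mol barrier in electronic energy above the complex of both partners. Counting from the complex of the two partners instead of the separate molecules puts 11.5 kcal/mol on the electronic barrier. In free energy, the same zero gives a 19.5 kcal/mol barrier in free energy above the complex of both partners.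

Where does the step lead? The reaction has a reaction energy of -1.8 kcal/mol in electronic energy between the minima at either end (the zero here is the complex, not the isolated molecules). The potential mimics ωB97M-V in def2-TZVPD. A fit to DFT on similar steps lowered the energy of the saddle point by three tenths of a kcal/mol.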